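Step to read, for later me: `C[C@@H](C(=O)N1CCC(CC1)CCc1c(nc(n[c:1]1[Cl:7])N)N)NC(=O)C1CC1.C1CCC[NH:6]1>>C1C[NH+:6](CC1)[c:1]1c(CCC2CCN(CC2)C([C@@H](NC(C2CC2)=O)C)=O)c(nc(n1)N)N.[Cl-:7]`. The substrate has a ring of six atoms, two of them nitrogen, and that ring carries two amino groups. C1 is a carbon of this ring and bears Cl7. One neighbour of C1 is a ring nitrogen. The other neighbour is the ring carbon that carries a two-carbon chain out to a piperidine ring, whose nitrogen is part of an amide. The pyrrolidine is a ring of five atoms. Its nitrogen, N6, carries one hydrogen and no formal charge. In the product N6 carries that hydrogen, is bonded to C1 and has a formal positive charge, and chlorine stands alone as chloride.

As drawn, the step is an attack of a neutral amine on a chlorine-bearing heteroaryl carbon.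

C1-N6 forms and C1-Cl7 breaks; those are the two bonds that change. How high is the saddle point between these two sides? How many different numbers can that one saddle point carry, and what separates them?

Any number needs its convention: the measure is gas-phase electronic energy, from the separated molecules, except where stated. Both energies and geometries come from OrbMol v2 (a neural network potential).

The calculation gives the step a barrier that comes to 14.5 kcal/mol in electronic energy above the separated molecules. The path started from one initial conformer.

Next, the kind of energy. The treatment of low modes used here places each vibration's entropy between that of a harmonic oscillator and that of a free rotor, the softer the vibration the closer to the rotor, while zero-point energy and enthalpy stay harmonic. With that treatment this step shows a barrier that comes to 30.2 kcal/mol in free energy (298 K, 1 atm, Grimme's treatment of low modes) above the separated molecules. Side by side, free energy instead of electronic energy raises the barrier from the separated molecules by 15.7 kcal/mol.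

Now the other question: where does the count begin, given two partners? The same saddle point also carries a barrier that comes to 20.2 kcal/mol in electronic energy above the complex of both partners. From the partners' complex the electronic barrier is 5.7 kcal/mol higher than from the separated molecules. Beside it stands a barrier that comes to 22.8 kcal/mol in free energy above the two partners' complex.

The step has a reaction energy of -19.0 kcal/mol in electronic energy between the two end minima, with the products still together as an ion pair (from the complex, not from the isolated molecules). The potential was trained to match ωB97M-V/def2-TZVPD. To match DFT on like steps, the energy of the saddle point was lowered by three tenths of a kcal/mol.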